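In `CCO/[CH:4]=[CH:2]\[CH2:8][O:7][CH:3]=[CH2:9]>>CCO[C@@H:4]([CH2:9][CH:3]=[O:7])[CH:2]=[CH2:8]` the bond C9-C4 has to be made and the bond O7-C8 has to be broken. In the reactant `[CH2:9]=[CH:3][O:7][CH2:8]/[CH:2]=[CH:4]\OCC`, a chain of six atoms runs from the methylene end C9 through C3, O7 and the methylene carbon C8 to C2 and C4. C9 and C3 share a double bond, as do C2 and C4. O7 is an ether oxygen, bonded to C3 on one side and to C8 on the other. The ethoxy group stands on C4, at the opposite end of the chain from C9, and as drawn it lies cis to C8 across the C2-C4 double bond. O7-C8 is the middle bond of this chain, and the new bond joins the two ends of the chain. The same six atoms therefore make up a new chain in the product `[CH2:8]=[CH:2][C@H:4]([CH2:9][CH:3]=[O:7])OCC`, running O7, C3, C9, C4, C2, C8, with C9-C4 as its middle bond.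

With these two single bonds exchanged, the double bonds have to shift as well. C3-O7 rises to a double bond, and C8-C2 rises to a double bond. C9-C3 drops to a single bond, and C2-C4 drops to a single bond. C3 and O7 make up an aldehyde group in the product, and C2 and C8 make up a vinyl group on C4. C4 bears four different groups as drawn: hydrogen, the ethoxy group, the vinyl group and the methylene carbon C9. The step is a Claisen rearrangement, and all six bond changes belong to the same step. At its saddle point the reacting atoms form a ring of six atoms in the shape of a chair. How high is the barrier across this saddle point?

Energies are electronic, at B3LYP-D3(BJ)/def2-SVP; the barrier is counted from the minimum at the reactant end of the path; each number in a solvent rests on single points at the gas-phase geometries and is set against the gas phase; 0.5 kcal/mol or less counts as about the same. For this chair transition state the calculation finds a barrier of 26.1 kcal/mol in the gas phase. In the conductor-like model acetonitrile lowers the barrier by 1.8 kcal/mol and toluene lowers it by 0.9 kcal/mol. In SMD acetonitrile lowers the barrier by 1.7 kcal/mol and toluene lowers it by 1.0 kcal/mol. The conductor-like model and SMD lie within 0.5 kcal/mol of each other in the barrier, for each solvent. Charges are IAO charges. The labelled atoms are C9, C3, O7, C8, C2 and C4, the atoms of the chain as drawn in the reactant, and at them C9-C4 forms, O7-C8 breaks, C3-O7 rises to a double bond, C8-C2 rises to a double bond, C9-C3 drops to a single bond and C2-C4 drops to a single bond. The labelled atoms bear 0.33 e more charge, whatever its sign, at the transition state than at the reactant end of the path. Of every 100 steps computed alike whose labelled atoms bear over 0.10 e more charge, signs aside, at the transition state, acetonitrile in the conductor-like model lowers the barrier in 64, leaves it about the same in 20 and raises it in 16: this step is one of the 64 with the lower barrier; in SMD acetonitrile lowers this step's barrier.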